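In `C[C:4](C)=[O+:2][O-:8].CCCC1([SH:7])CC1>>CCCC1([S:7][C:4](C)(C)[O:2][OH:8])CC1`, C4-S7 and O8-H7 have to form and S7-H7 has to break. As drawn, from left to right, this step is an addition of the S-H bond of a single thiol molecule across a carbonyl oxide, computed in the gas phase. Partner A is `C[C:4](C)=[O+:2][O-:8]`, which bears O2, C4 and O8, and partner B is `CCCC1([SH:7])CC1`, which bears H7 and S7.

Consider what surrounds the reacting atoms. In partner A, C4 carries two methyl groups and a double bond to O2, which bears the formal positive charge, while O8 at the end of the chain bears the formal negative charge. Once S7 is attached to C4, the drawn C4-O2 drops to a single bond and the formal charges are gone. Partner B is built on a three-membered carbon ring. One carbon of that ring holds S7 and also a propyl chain, and H7 is the hydrogen that has to move from sulfur to oxygen.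

This leaves several questions open. How long are the three bonds at the saddle point, and how far has each one come? Does an intermediate lie on the way? What does the distortion of each partner cost, and how high is the barrier?

The optimised saddle point has 2.69 Å for C4-S7 and 1.54 Å for O8-H7 and 1.46 Å for S7-H7 at the transition state. The ends of the path supply the reference values: an S7-H7 distance of 1.37 Å at the reactant end of the path, while the new bonds end with a C4-S7 distance of 1.88 Å at the product end of the path and an O8-H7 distance of 0.98 Å.

To put the progress of each bond in figures: the charges are IAO charges and the bond orders are of Wiberg's kind, in the IAO basis, at B3LYP-D3(BJ)/def2-SVP. The bond order of C4-S7 at the transition state, 0.23, and that of O8-H7, 0.23, are about the same. Beside them stand an S7-H7 bond order of 0.74 at the transition state and a C4-O2 bond order of 1.39. C4-S7 has made 24% of its change in bond order, and O8-H7 has made 20% of its change in bond order. For the bond that breaks, S7-H7 has made 19% of its change in bond order.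

How do the transfer of H7 from one atom to the other and its two bonds relate? O8-H7 and S7-H7 are about equally far along at the transition state, and along the path O8-H7 and S7-H7 change together. On average the three forming and breaking bonds stand at 21% of their change in bond order at the transition state, and this is an early transition state. As for an intermediate, the path runs in one stage.

Energies come next. The setting, unless another is named: enthalpy, ωB97M-V/def2-TZVP//B3LYP-D3(BJ)/def2-SVP, the gas phase, with a barrier measured from the complex of the two partners. Which pairing of frontier orbitals lies closer? The gap from the HOMO of partner A to the LUMO of partner B at B3LYP-D3(BJ)/def2-SVP, 6.8 eV, is larger than the gap from the HOMO of partner B to the LUMO of partner A at B3LYP-D3(BJ)/def2-SVP, 4.7 eV.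

What does it cost to bend each partner into shape? The electronic distortion energy of partner B at B3LYP-D3(BJ)/def2-SVP in the gas phase, 6.0 kcal/mol, is smaller than that of partner A, 9.6 kcal/mol. Opposite these costs stands an electronic interaction energy of -23.7 kcal/mol between the two distorted partners at the transition state at B3LYP-D3(BJ)/def2-SVP in the gas phase.

How high is the climb? The calculation gives a barrier that comes to 4.1 kcal/mol above the complex of the two partners, in enthalpy at ωB97M-V/def2-TZVP//B3LYP-D3(BJ)/def2-SVP in the gas phase.

Where does the step end? The path closes with a reaction energy of -32.9 kcal/mol between the minima at the two ends of the path, in enthalpy at ωB97M-V/def2-TZVP//B3LYP-D3(BJ)/def2-SVP in the gas phase.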